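`C/[CH:7]=[S+:2]/[O-:4].CC(C)C(=O)[CH:1]=[CH2:3]`

Five atoms make up the ring in which the bonds change at the saddle point: C7, S2 and O4 of the sulfine, C1 and C3 of the alkene. The step as drawn: `C/[CH:7]=[S+:2]/[O-:4].CC(C)C(=O)[CH:1]=[CH2:3]>>CC(C)C(=O)[C@H:1]1[C@H:7](C)[S:2][O:4][CH2:3]1`. The step drawn here, read from left to right, is a 1,3-dipolar cycloaddition of a sulfine (a thiocarbonyl oxide) to an alkene.

Reading the left side: C7 carries a methyl group and a hydrogen and is double-bonded to S2, which bears the positive charge. S2 is joined to O4, which bears the negative charge. In the partner, C3 is the methylene end of the double bond, and C1 carries the ketone carbonyl with its isopropyl group. Two bonds form, C7-C1 and O4-C3. C7-S2 drops to a single bond, and C1-C3 drops to a single bond. The drawn product is a five-membered ring running C1, C7, S2, O4, C3, with the ketone side chain on C1 and the methyl group on C7.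

The saddle point and the minima on both sides were optimised at B3LYP-D3(BJ)/def2-SVP, and each other level in these notes is a single point on those structures. Open questions for later me: how high is the barrier at the level of the optimisation, what is the reaction energy there, and how far do the numbers differ at the other levels?

Start with the energy convention. Unless something else is named, an energy here is an electronic energy at B3LYP-D3(BJ)/def2-SVP in the gas phase, and a barrier is counted from the separated molecules. For this step the calculation has a barrier of 4.1 kcal/mol in electronic energy above the separated molecules at B3LYP-D3(BJ)/def2-SVP in the gas phase. Across the two sides of the drawn step it comes out with a reaction energy of -42.5 kcal/mol in electronic energy between the separate, relaxed molecules of the two sides at B3LYP-D3(BJ)/def2-SVP in the gas phase.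

Now a change of basis set. The saddle point now carries a barrier of 12.7 kcal/mol in electronic energy above the separated molecules at B3LYP-D3(BJ)/def2-TZVP//B3LYP-D3(BJ)/def2-SVP in the gas phase. Going from B3LYP-D3(BJ)/def2-SVP to B3LYP-D3(BJ)/def2-TZVP//B3LYP-D3(BJ)/def2-SVP, in electronic energy in the gas phase, raises the barrier, counted from the separated molecules, by 8.6 kcal/mol. The step as a whole comes to a reaction energy of -25.4 kcal/mol in electronic energy between the separate, relaxed molecules of the two sides at B3LYP-D3(BJ)/def2-TZVP//B3LYP-D3(BJ)/def2-SVP in the gas phase.

Last comes a change of both functional and basis set. The saddle point then carries a barrier of 11.6 kcal/mol in electronic energy above the separated molecules at ωB97X-D/6-311+G(d,p)//B3LYP-D3(BJ)/def2-SVP in the gas phase. Going from B3LYP-D3(BJ)/def2-SVP to ωB97X-D/6-311+G(d,p)//B3LYP-D3(BJ)/def2-SVP, in electronic energy in the gas phase, raises the barrier, counted from the separated molecules, by 7.4 kcal/mol. The step as a whole comes to a reaction energy of -42.0 kcal/mol in electronic energy between the separate, relaxed molecules of the two sides at ωB97X-D/6-311+G(d,p)//B3LYP-D3(BJ)/def2-SVP in the gas phase. Outside that comparison, ωB97M-V/def2-TZVP, which benchmarks usually find more accurate, gives this step a barrier of 15.7 kcal/mol and a reaction energy of -34.1 kcal/mol on the same geometries.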